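What could the forecaster see, and what was hidden? It saw the drawn structures, the list of changing bonds, and the method and medium; it saw no number. The reactants are `C#[C:1][C:8](N)=O` and `N[CH:9]=[O:7]`, and the product is the one molecule `C#[C:1][CH:9](N)[O:7][C:8](N)=O`. Reading the drawings side by side, C1-C9 forms and C8-O7 forms, while C8-C1 breaks. The carbon-oxygen double bond C9-O7 drops to a single bond. The reacting atoms C1, C8, O7 and C9 make a ring of four atoms at the transition state.

What has to be known to guess a barrier from that? The forecaster reasoned that so small a ring would give poor orbital alignment for moving a carbon group. It thought that the bond from the alkynyl carbon to the amide carbon would be short and strong because of its high s-character. The forecaster argued that the amino group on C8 should help by letting negative character gather on C1, and that the incoming oxygen could then attack C8. It reasoned that the amino group on C9 would likewise steady positive character on that carbon. Even with this help, an uncatalysed shift of this kind was expected to cost a great deal. The forecaster judged that the bonds gained and the bonds given up should roughly balance, and it concluded that the transition state would be central. On the two new bonds, it expected the carbon-carbon contact to be long and the carbon-oxygen contact to be shorter.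

The RGD1 data set gives the saddle point and the energies: electronic energies at B3LYP-D3/TZVP in the gas phase, each side as the set optimised it, each molecule on its own. Ours, on the set's geometries, are the bond orders (Wiberg, IAO basis) and the IAO charges, at B3LYP-D3(BJ)/def2-SVP. The set assigned the saddle point to this reaction with a trained classifier, and it reports no path followed from it at a DFT level.

How close has the alkynyl carbon come to the formamide carbon at the saddle point? The optimised structure has a C1-C9 distance of 2.42 Å at the transition state, and the forecast of 2.10 Å for C1-C9 came out 0.32 Å too short. What does that separation mean as a bond? The Wiberg analysis assigns it a C1-C9 bond order of 0.15.

The next thing to know is the oxygen's contact with the amide carbon. Here the geometry shows a C8-O7 distance of 1.62 Å. On this second length, the forecast of 1.85 Å for C8-O7 came out 0.23 Å too long. Set against the other new bond, the bond order of C8-O7 at the transition state, 0.58, is larger than that of C1-C9, 0.15.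

And the bond that has to go? The saddle point keeps a C8-C1 distance of 2.23 Å at the transition state, with a C8-C1 bond order of 0.29. The formamide carbonyl completes the ring, and it carries a C9-O7 bond order of 1.31.

How far has each bond come, counted as a share of its own change? For the two new bonds, C1-C9 has made 15% of its change in bond order, and C8-O7 has made 57% of its change in bond order. C8-C1 has made 72% of its change in bond order. One figure covers all three: on average the three forming and breaking bonds stand at 48% of their change in bond order. The blind forecast that the transition state would be central holds: the saddle point is central.

What do the two sides weigh against each other? The energies yield a reaction energy that comes to -3.8 kcal/mol. Taken in the other direction, the step has a reverse barrier above the product that comes to 66.8 kcal/mol. How high, finally, is the forward climb? The calculation finds a barrier of 63.0 kcal/mol above the separate reactants, and the blind forecast of 48.0 kcal/mol for the barrier came out 15.0 kcal/mol too low.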